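A: First sight of the structures: `C[C:7](C)([C:8](=O)O)[C@H:5](C)N>>C[C:7](C)=[C:5](C)N.O=[CH:8]O`. The forecaster thought at once of a four-center fragmentation, with C5, C7, C8 and H5 in one ring.

B: Read me the drawing before the reasoning.

A: C5 carries a methyl group, the amino group and H5. C7 carries two methyl groups and is joined to C5 and to the carboxyl carbon C8. Across the step the C5-H5 bond breaks, the C7-C8 bond breaks, the C8-H5 bond forms, and C7-C5 rises to a double bond. One fragment keeps C5 and C7 with the amino group. The other is C8 with its two oxygens and the former H5.

B: Four atoms in that ring. What price did the forecaster put on it?

A: The forecaster judged the shift to be expensive. It reasoned that H5 would have to bridge two carbons at a sharp angle, and that the orbital overlap should be poor.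

B: Does anything in the substituents push the other way?

A: The forecaster thought the amino group on C5 would donate lone-pair density, so that H5 could leave with hydride-like character. The two methyl groups on C7 were expected to favour the new double bond. The forecaster reasoned that C8 would be electrophilic because of its two oxygens. That carbon should then be a reasonable acceptor for the arriving hydrogen.

B: Enough to make the step cheap?

A: The forecaster concluded that the ring of four atoms would still keep the step expensive.

B: And the look of the saddle point itself?

A: The forecaster pictured H5 roughly midway between C5 and C8. Bond making and bond breaking should be about equally advanced, and that should make the transition state central.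

B: Then to the calculation. Where does it place H5 relative to C8?

A: The calculation finds a C8-H5 distance of 1.29 Å at the transition state. The forecast of 1.42 Å for C8-H5 came out 0.13 Å too long. Next comes a C8-H5 distance of 1.11 Å at the product end of the path.

B: And on the side H5 leaves?

A: That bond starts from a C5-H5 distance of 1.11 Å at the reactant end of the path and reaches a C5-H5 distance of 1.86 Å at the transition state. The forecast of 1.38 Å for C5-H5 came out 0.48 Å too short. Side by side, C5-H5 at the transition state, 1.86 Å, is longer than C8-H5, 1.29 Å.

B: What about the carbon-carbon bond that has to go?

A: In the optimised structures it runs from a C7-C8 distance of 1.53 Å at the reactant end of the path to a C7-C8 distance of 1.56 Å at the transition state.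

B: How high does all of this lie?

A: Unless something else is named, an energy here is an electronic energy at M06-2X/def2-TZVP on geometries from B3LYP-D3(BJ)/def2-SVP in the gas phase, and a barrier is counted from the minimum at the reactant end of the path. Across the whole step stands an 18.3 kcal/mol reaction energy in electronic energy between the minima at the two ends of the path at M06-2X/def2-TZVP//B3LYP-D3(BJ)/def2-SVP in the gas phase. The climb comes to a 70.6 kcal/mol barrier in electronic energy above the minimum at the reactant end of the path at M06-2X/def2-TZVP//B3LYP-D3(BJ)/def2-SVP in the gas phase. The blind forecast of 58.0 kcal/mol for the barrier in electronic energy above the minimum at the reactant end of the path at M06-2X/def2-TZVP//B3LYP-D3(BJ)/def2-SVP in the gas phase came out 12.6 kcal/mol too low.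

B: What of the bonding at the top of that climb?

A: The bond orders are of Wiberg's kind, in the IAO basis and the charges are IAO charges, at B3LYP-D3(BJ)/def2-SVP. The two bonds to hydrogen carry a bond order of 0.62 for C8-H5 at the transition state and a bond order of 0.19 for C5-H5. Between the carbons the calculation has a bond order of 0.87 for C7-C8 and a bond order of 0.95 for C7-C5.

B: How far has each bond come, then?

A: C8-H5 stands at 70% of its change in bond order, and C5-H5 stands at 80% of its change in bond order. C7-C8 stands at 7% of its change in bond order. With C7-C8 so far behind, bond making and bond breaking are less evenly advanced than the forecaster expected.

B: Is there any break in the path?

A: The path has a single stage. Concerning the carbon-carbon bond, along the path C7-C8 lags behind C5-H5. The three bonds come with a synchronicity of 0.56 at the transition state. On average the three forming and breaking bonds stand at 52% of their change in bond order at the transition state. The blind forecast that the transition state would be central holds: this is a central transition state.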